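In `C#[C:6][CH2:4][O:8][C:7](=O)C(N)=O>>[O:8]=[CH2:4].C#[C:6][C:7](=O)C(N)=O`, the methylene C4 bears a terminal alkyne through C6 and the ester oxygen O8, and O8 is bonded to the carbonyl carbon C7. Next to C7 stands an amide carbonyl carbon, which carries the amino group. A class here gathers steps in which the same bonds change; in this step a carbon-carbon bond forms, a carbon-carbon bond breaks, a carbon-oxygen bond breaks and a carbon-oxygen single bond becomes a double bond; its fellow members are steps that start from one molecule, from two public data sets, recomputed here. For the class it counts which bonds change and which of them share an atom, nothing else in the molecule; no member has more than 10 non-hydrogen atoms.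

What is the reactant? It is the propargyl ester of oxamic acid, a single molecule with its two carbonyl carbons directly bonded, C7 on the ester side and the other on the amide side.

Which bonds change, and between which atoms? C4-C6 breaks, and the alkyne carbon C6 loses its methylene neighbour. C7-C6 forms, joining that alkyne carbon to the ester carbonyl carbon. C7-O8 breaks. C4-O8 rises to a double bond.

Where do the reacting atoms stand at the saddle point? C4, C6, C7 and O8 form a ring of four atoms there.

What is new in the products? One molecule gives two. C4 and O8 now make up formaldehyde, with two hydrogens on C4. C7 is now a ketone carbon, bonded to the alkyne carbon C6 and to the amide carbonyl carbon.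

Counted from the minimum at the reactant end of the path: electronic energies, gas phase, geometries from B3LYP-D3(BJ)/def2-SVP throughout. +6.5 kcal/mol: by so much this step's barrier moves from B3LYP-D3(BJ)/def2-SVP, 71.1 kcal/mol, to ωB97M-V/def2-TZVP, 77.6 kcal/mol. The class's own record, 107 steps computed alike: a median move of +3.0 kcal/mol, eight of ten from +0.7 kcal/mol to +5.0 kcal/mol: this step lies over the upper end of that span. The barrier at ωB97M-V/def2-TZVP of a next step computed alike is estimated by its barrier at B3LYP-D3(BJ)/def2-SVP with the class's median added, give or take 2.3 kcal/mol: in the class itself that held for eight of ten or more of the steps. With nothing added this step's barriers at B3LYP-D3(BJ)/def2-SVP and at ωB97M-V/def2-TZVP lie 6.5 kcal/mol apart; the sum with the median, 74.1 kcal/mol, is 3.5 kcal/mol off, outside the allowance. The 107 steps counted include this step.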